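Which bonds change in `CC(=O)/[CH:8]=[N+:1](/C)[O-:3].CO[CH:6]=[CH2:9]>>CO[C@H:6]1[C@@H:8](C(C)=O)[N:1](C)[O:3][CH2:9]1`, and what does the calculation give for this step?

Two new bonds have to form, C8-C6 and O3-C9, and no pair of bonded atoms comes apart. The step drawn here, read from left to right, is a 1,3-dipolar cycloaddition of a nitrone to an alkene. The double bond C8-N1 drops to a single bond, and the double bond C6-C9 drops to a single bond. Take the left side first. The nitrone carries a positive formal charge on N1 and a negative formal charge on O3, and N1 also bears a methyl group. C8, the carbon end of the dipole, bears one hydrogen and an acetyl group. The alkene partner is methyl vinyl ether: C6 bears the methoxy group and one hydrogen, and C9 is a methylene end. On the right stands a single neutral molecule, an isoxazolidine, with a saturated ring of five atoms running N1, O3, C9, C6, C8. N1 and O3 carry no formal charge there. In that ring C6 carries the methoxy group and C8 the acetyl group, and both are stereocentres with the configuration as drawn.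

Reaction energies are differences between the separate, relaxed molecules of the two sides; one set of geometries, optimised at B3LYP-D3(BJ)/def2-SVP, serves both levels; the comparison is of electronic energies in the gas phase. For this step the calculation gives a reaction energy of -22.7 kcal/mol at B3LYP-D3(BJ)/def2-SVP and of -28.2 kcal/mol at ωB97M-V/def2-TZVP: the reaction energy shifts by -5.5 kcal/mol. In this class, with 482 steps counted, the shift has its median at -3.8 kcal/mol; -6.0 kcal/mol to -2.4 kcal/mol holds eight of ten; this step, one of those counted, lies inside that span. Given a further step of the class, take 3.8 kcal/mol off the value at B3LYP-D3(BJ)/def2-SVP, and the result estimates that step's reaction energy at ωB97M-V/def2-TZVP, allowing 2.2 kcal/mol (how far that span reaches from its median); the margin is on the shift between the two levels alone, not on how accurate either level is. For this step the rule yields -22.7 kcal/mol less 3.8 kcal/mol, that is -26.5 kcal/mol, against -28.2 kcal/mol at ωB97M-V/def2-TZVP; the two values lie 1.7 kcal/mol apart, inside the margin.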